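What can be read off the drawing before any energy is asked for? In the diene `[CH2:1]=[CH:4][C:8](=[CH2:5])OC(C)=O` the acetoxy group sits on C8, an inner carbon, and the two ends C1 and C5 are plain methylene groups. In the alkene `[CH2:7]=[CH:3][N+](=O)[O-]` the nitro group sits on C3, and C7 is a methylene end. C1-C7 forms and C5-C3 forms, so a ring closes and gives `CC(=O)O[C:8]1=[CH:4][CH2:1][CH2:7][C@@H:3]([N+](=O)[O-])[CH2:5]1`. C1-C4, C8-C5 and C7-C3 each drop to a single bond, and C4-C8 rises to a double bond. At the transition state the reacting atoms form a ring of six, in the exo shape.

How high would one place the saddle point from that alone? The forecaster reasoned that the ester oxygen on C8 pushes density toward C5, while the nitro group would make C7 the most electrophilic carbon. It reasoned that the best pairing would join C5 to C7. The path joins C5 to C3, so the forecaster expected less charge transfer and a barrier somewhat raised, though still an easy step next to unactivated partners. For the reaction energy, the forecaster thought that the trade of two pi bonds for two sigma bonds should make the step strongly downhill, as would be typical of such ring closures.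

A number needs its convention: energies are given in electronic energy at ωB97M-V/def2-TZVP//B3LYP-D3(BJ)/def2-SVP in the gas phase, unless something else is named, and a barrier is counted from the separated molecules. On that footing the calculation gives a barrier of 12.5 kcal/mol in electronic energy above the separated molecules at ωB97M-V/def2-TZVP//B3LYP-D3(BJ)/def2-SVP in the gas phase. The blind forecast of 15.0 kcal/mol for the barrier in electronic energy above the separated molecules at ωB97M-V/def2-TZVP//B3LYP-D3(BJ)/def2-SVP in the gas phase came out 2.5 kcal/mol too high. On the side of the product, the ring closure comes with a reaction energy in electronic energy between the separate, relaxed molecules of the two sides at ωB97M-V/def2-TZVP//B3LYP-D3(BJ)/def2-SVP in the gas phase that comes to -53.2 kcal/mol. As to this energy, the blind forecast of -40.0 kcal/mol for the reaction energy in electronic energy between the separate, relaxed molecules of the two sides at ωB97M-V/def2-TZVP//B3LYP-D3(BJ)/def2-SVP in the gas phase came out 13.2 kcal/mol too high.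

From where else can the same saddle point be counted? The two partners form a complex, and from there one finds a barrier of 18.2 kcal/mol in electronic energy above the complex of the two partners at ωB97M-V/def2-TZVP//B3LYP-D3(BJ)/def2-SVP in the gas phase. At the geometry's own level, counted from the complex of the two partners the barrier in electronic energy at B3LYP-D3(BJ)/def2-SVP in the gas phase is 6.7 kcal/mol higher than counted from the separated molecules. The depth of the complex is no sharp number here: in a double-zeta basis close partners borrow each other's basis functions, and that lowers both the complex and the transition state by a few kcal/mol against the separated molecules.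

What does the choice of level do on fixed geometries? Side by side, on the geometries optimised at B3LYP-D3(BJ)/def2-SVP, the saddle point's and those of the minima on both sides, the barrier in electronic energy above the separated molecules in the gas phase comes to 6.3 kcal/mol at B3LYP-D3(BJ)/def2-SVP, 5.1 kcal/mol at B3LYP-D3(BJ)/6-31G(d), 9.6 kcal/mol at M06-2X/6-311+G(d,p), 13.4 kcal/mol at ωB97X-D/def2-TZVP and 12.5 kcal/mol at ωB97M-V/def2-TZVP. Against the geometry's own level the shifts are these: in electronic energy in the gas phase, the change from B3LYP-D3(BJ)/def2-SVP to B3LYP-D3(BJ)/6-31G(d)//B3LYP-D3(BJ)/def2-SVP lowers the barrier, counted from the separated molecules, by 1.2 kcal/mol. Next, in electronic energy in the gas phase, the change from B3LYP-D3(BJ)/def2-SVP to M06-2X/6-311+G(d,p)//B3LYP-D3(BJ)/def2-SVP raises the barrier, counted from the separated molecules, by 3.3 kcal/mol. Finally, in electronic energy in the gas phase, the change from B3LYP-D3(BJ)/def2-SVP to ωB97X-D/def2-TZVP//B3LYP-D3(BJ)/def2-SVP raises the barrier, counted from the separated molecules, by 7.1 kcal/mol.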